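Start with the reactant, `CC(C)C[C:6]1([N+:8](=[O:9])[O-:4])CCC[CH2:1]1`: what sits on C6? You find a nitro group, bound through N8, and an isobutyl chain, and C6 bears no hydrogen at all. Its neighbour in the cyclopentane ring is C1, a methylene carbon, and one of the two hydrogens on C1 is called H1 here. On the nitro group, the formal charges are plus on N8 and minus on O4. The full step is `CC(C)C[C:6]1([N+:8](=[O:9])[O-:4])CCC[CH2:1]1>>CC(C)C[C:6]1=[CH:1]CCC1.[N:8](=[O:9])[OH:4]`. The step drawn here, read from left to right, is a five-centre loss of nitrous acid from a nitroalkane.

What do you have on the product side? There are two molecules. `CC(C)C[C:6]1=[CH:1]CCC1` is a cyclopentene that carries the isobutyl chain on C6, and `[N:8](=[O:9])[OH:4]` is nitrous acid, made up of N8, O9, O4 and H1. Both are drawn neutral. Which bond is new? O4-H1 forms, and the hydrogen on that oxygen is the one that stood on C1 in the reactant. Which bonds are gone? C1-H1 breaks, and C6-N8 breaks, which parts the nitrogen from the ring. C1-C6, drawn single in the reactant, rises to a double bond. Where do you find the atoms that change partners? They run as a chain through the reactant: O4, N8, C6, C1, H1.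

Both reaction energies are differences between the separate, relaxed molecules of the two sides, product side less reactant side; everything here is at B3LYP-D3(BJ)/def2-SVP in the gas phase, the geometries and harmonic frequencies too; throughout this class one molecule becomes two; free energies are for ideal gases at 298.15 K, each species at 1 atm; the entropy term of a correction is minus that temperature times the change of entropy, so a loss of entropy gives it a plus sign. The correction of this step is -17.5 kcal/mol: its reaction energy is 25.3 kcal/mol in electronic energy and 7.8 kcal/mol in free energy. One molecule ends as two, so vibration has turned into free motion: the entropy term alone comes to -14.0 kcal/mol; beside the entropy term stands -3.5 kcal/mol of zero-point energy and thermal enthalpy. Class aside, over 8,900 computed steps in which one molecule becomes two, none larger than 27 non-hydrogen atoms, -15.2 kcal/mol is the median correction, and from -17.1 kcal/mol to -13.4 kcal/mol lie four in five; without a class to go by, the rule by the count of molecules gives the estimate: the electronic reaction energy less 15.2 kcal/mol, with a margin of 1.9 kcal/mol. That margin comes from the steps counted, most of which lose a small molecule, and does not hold for every class: many steps that split a molecule take off about 18 kcal/mol. Among 94 counted steps of this class the median correction is -16.6 kcal/mol; -17.7 kcal/mol to -15.7 kcal/mol holds four in five; the step told here stands inside that range. Knowing the class sharpens the estimate: take 16.6 kcal/mol off the electronic reaction energy of a further step to reach the one in free energy, margin 1.1 kcal/mol, that range's farthest reach from its median, which covers at least four in five of the counted steps; a margin here is on the correction alone, not on the reaction energy's own accuracy. This step by the count of molecules: 10.1 kcal/mol, against 7.8 kcal/mol from the calculation, a gap of 2.3 kcal/mol, outside the count's margin of 1.9 kcal/mol. The class's rule on this step: 25.3 kcal/mol less 16.6 kcal/mol gives 8.7 kcal/mol, which lies 0.9 kcal/mol from the computed 7.8 kcal/mol, inside the class's margin of 1.1 kcal/mol; on this step the class's rule is the closer of the two.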